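Problem: the keto acid loses carbon dioxide in one step, `O=[C:7]([OH:3])[CH:5]1CC[C:1]1=[O:9]>>C1C[CH:5]=[C:1]1[OH:9].O=[C:7]=[O:3]`. How high is the barrier, and how do the two bonds to the moving hydrogen, O3-H3 and O9-H3, compare at the transition state? Give the answer in this convention. Bond orders (Wiberg, IAO basis) and IAO charges are ours, at B3LYP-D3(BJ)/def2-SVP on the geometries of the RGD1 data set. The saddle point and the energies are that set's own: electronic energies at B3LYP-D3/TZVP in the gas phase, each side as the set optimised it, each molecule on its own. The set assigned the saddle point to this reaction with a trained classifier, and it reports no path followed from it at a DFT level.

I read the reactant. A four-membered ring carries a ketone at C1. Its neighbour C5 carries the acid group, with C7 as the acid carbon and O3 holding H3. In the products, the former H3 sits on O9, and C7 and O3 belong to carbon dioxide. So I list the changes. O9-H3 forms. O3-H3 breaks. C5-C7 breaks. I count the reacting atoms: O9, C1, C5, C7, O3, H3. At the transition state they form a ring of six atoms.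

Where does H3 stand between its two oxygens? In the optimised saddle point O9-H3 at the transition state, 1.05 Å, is shorter than O3-H3, 1.56 Å. How far has each of these bonds come? On the shares: O9-H3 has made 73% of its change in bond order at the transition state, and O3-H3 has made 74% of its change in bond order. I commit: at the transition state, O3-H3 and O9-H3 are about equally far along.

And the carbon-carbon bond? Here C5-C7 has made 36% of its change in bond order at the transition state. Against the hydrogen transfer, at the transition state, C5-C7 is less advanced than O9-H3.

How high is the climb? The calculation gives a 26.6 kcal/mol barrier above the reactant. What does the step cost overall? It comes with a reaction energy of 8.7 kcal/mol. For the way back I note a reverse barrier above the separate products that comes to 17.9 kcal/mol.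

The answer: a barrier of 26.6 kcal/mol above the reactant at B3LYP-D3/TZVP; O3-H3 and O9-H3 equally far along at the transition state.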